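Look at the aldehyde in `Br/[CH:5]=[CH:8]/[CH:6]=[CH2:3].Fc1c(F)c(F)c(C[CH:2]=[O:4])c(F)c1F>>Fc1c(F)c(F)c(C[C@@H:2]2[C@H:5](Br)[CH:8]=[CH:6][CH2:3][O:4]2)c(F)c1F`: the carbonyl carbon C2 carries one hydrogen and a methylene, and that methylene carries the pentafluorophenyl ring. In the partner reaction, `Br/[CH:5]=[CH:8]/[CH:6]=[CH2:3].CN(C)C(=O)C[CH:2]=[O:4]>>CN(C)C(=O)C[C@H:2]1[C@@H:5](Br)[CH:8]=[CH:6][CH2:3][O:4]1`, the same methylene carries a dimethylcarbamoyl group. Both reactions use the bromodiene `[CH2:3]=[CH:6]/[CH:8]=[CH:5]/Br`, with its bromine on C5 and a bare methylene end at C3. The one change therefore sits on an atom next to C2, and that methylene forms no new bond of its own.

Two bonds form: C5-C2 and C3-O4. C2-O4 drops to a single bond, and so do C5-C8 and C6-C3, while C8-C6 rises to a double bond. The product is a six-membered ring with one oxygen in it, and the bromine stands on the ring carbon next to the one that carries the side chain.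

The forecaster reasoned that neither group could act on the carbonyl by conjugation, only by induction and through space. From the structures one would expect the pentafluorophenyl ring to pull electrons strongly by induction. The forecaster expected the amide to be a mild withdrawing group because its nitrogen lone pair would push electron density back into its own carbonyl. The accepting orbital on C2 and O4 should then lie lower with the fluorinated ring, and that should make the carbonyl a better partner for the diene. The forecaster also expected the broad ring to give the transition state some further stabilization through contact with the diene. The forecaster concluded that the pentafluorophenyl member would have the lower barrier, and it guessed a size for the gap.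

Unless something else is named, an energy here is an electronic energy at ωB97M-V/def2-TZVP on geometries from B3LYP-D3(BJ)/def2-SVP in the gas phase and a barrier is counted from the separated molecules. The blind forecast that the pentafluorophenyl member would have the lower barrier holds: the barrier in electronic energy above the separated molecules at ωB97M-V/def2-TZVP//B3LYP-D3(BJ)/def2-SVP in the gas phase for the pentafluorophenyl member, 23.6 kcal/mol, is lower than that for the dimethylcarbamoyl member, 25.1 kcal/mol. On the size of the gap, the blind forecast of 1.5 kcal/mol for the gap by which the pentafluorophenyl member would lie below the other, both barriers taken in electronic energy above the separated molecules at ωB97M-V/def2-TZVP//B3LYP-D3(BJ)/def2-SVP in the gas phase, came out exactly right, which counts as a hit. Going from the dimethylcarbamoyl member to the pentafluorophenyl member, the barrier in electronic energy above the separated molecules at ωB97M-V/def2-TZVP//B3LYP-D3(BJ)/def2-SVP in the gas phase of the pentafluorophenyl member lies 1.5 kcal/mol below that of the dimethylcarbamoyl member.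

Now to the transition states, where the reacting atoms form a ring of six atoms on the endo path in each member. The change stands nearest to C2, so the bond to ask about next is C5-C2, and then C3-O4. Bond orders are Wiberg bond orders in the IAO basis, at B3LYP-D3(BJ)/def2-SVP. The two members are about the same in the C5-C2 distance, the C3-O4 distance, the share of its change in bond order that C5-C2 has made and the share of its change in bond order that C3-O4 has made, all at the transition state. On the position along the path, the transition state is central in both members.

At the product end of the step, the reaction energy in electronic energy between the separate, relaxed molecules of the two sides at ωB97M-V/def2-TZVP//B3LYP-D3(BJ)/def2-SVP in the gas phase for the pentafluorophenyl member, -29.9 kcal/mol, is higher than that for the dimethylcarbamoyl member, -31.7 kcal/mol. Finally, for the two barriers, the barrier in electronic energy above the separated molecules at B3LYP-D3(BJ)/def2-SVP in the gas phase for the pentafluorophenyl member, 17.1 kcal/mol, is lower than that for the dimethylcarbamoyl member, 19.5 kcal/mol.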